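`C=C[C:1]#[N+:3][O-:8].CC[C:4](C)=[S:7]>>C=C[C:1]1=[N:3][O:8][C@:4](C)(CC)[S:7]1`

`C=C[C:1]#[N+:3][O-:8].C[C:4](C1CC1)=[S:7]>>C=C[C:1]1=[N:3][O:8][C@@:4](C)(C2CC2)[S:7]1`

One class holds both reactions shown: taken from left to right as drawn, either one is a 1,3-dipolar cycloaddition of a nitrile oxide to a thiocarbonyl group.

The ethyl member and the cyclopropyl member share one left-hand molecule, a nitrile oxide: C1 carries a vinyl group and is triple-bonded to N3, and N3, formally positive, carries O8, formally negative. The partner on the left of each reaction is a thioketone, with C4 double-bonded to S7 and bearing a methyl group and one further group. Each right-hand side is a single uncharged molecule, a ring of five atoms in the sequence C1, N3, O8, C4, S7. Two bonds are new on that side: C1-S7 and O8-C4. The C1-N3 triple bond is a double bond there, and S7-C4 drops to a single bond. The one group changed between the two reactions is the further group on C4: an ethyl group in the ethyl member, a cyclopropyl group, attached through one of its ring carbons, in the cyclopropyl member. On both sides it stands directly on an atom whose bonds change: on the left on the thiocarbonyl carbon C4, on the right on the ring atom C4, bonded to O8 and S7.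

The four reaction energies are electronic energies, computed for the gas phase; either member's reaction energy is a difference between the separate, relaxed molecules of the two sides: right-hand side less left-hand side; the four numbers rest on the structures optimised at B3LYP-D3(BJ)/def2-SVP; reaction energies are ranked with their signs, the more negative being the lower, and not ranked at 1.0 kcal/mol or less apart. Taken at M06-2X/def2-TZVP, the reaction energy is -46.4 kcal/mol in the ethyl member's case and -42.1 kcal/mol in the cyclopropyl member's; the difference comes to 4.3 kcal/mol, and the lower value belongs to the ethyl member. At ωB97M-V/def2-TZVP the ethyl member shows a reaction energy of -49.6 kcal/mol, the cyclopropyl member one of -45.6 kcal/mol; the two differ by 4.0 kcal/mol, with the ethyl member the lower. On paper, the cyclopropyl member's reaction forwards and the ethyl member's backwards add up to an exchange, whose energy is the cyclopropyl member's reaction energy less the ethyl member's. On going from M06-2X/def2-TZVP to ωB97M-V/def2-TZVP the reaction energy of the ethyl member shifts by -3.2 kcal/mol, the one of the cyclopropyl member by -3.5 kcal/mol; the difference was +4.3 kcal/mol and becomes +4.0 kcal/mol: a change of 0.3 kcal/mol. For this class the count runs over 83 pairs, which draw on 59 reactions: a pair's difference changes by a median of 0.9 kcal/mol, against 3.0 kcal/mol for a reaction energy alone, both as sizes; in eight pairs out of ten the change is 1.2 kcal/mol or less; 56 pairs can be ranked at M06-2X/def2-TZVP, and at ωB97M-V/def2-TZVP the ranking is unchanged in 53, reversed in none and lost, as too close, in 3; this pair was itself counted. If the pair is a new one of this class, take the difference at ωB97M-V/def2-TZVP to be its value at M06-2X/def2-TZVP: within 1.2 kcal/mol of that value eight times out of ten; the ranking is kept in 53 of 56 ranked pairs; single reaction energies are shifted at least twice as much, 3.0 kcal/mol against 0.9 kcal/mol in the median; the accuracy of either level is not what these counts test. In this pair the difference changes by 0.3 kcal/mol, within the rule's 1.2 kcal/mol; and the ethyl member keeps the lower reaction energy from M06-2X/def2-TZVP to ωB97M-V/def2-TZVP.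

How often such an estimate holds was counted on some computed cases of the class; for further cases it may hold less often.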